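`COC(=O)C[N+:8]([BH3-:6])=[C:7](C)C`

One bond has to be made and one has to be broken in this case: H6-C7 forms and B6-H6 breaks, as drawn in `COC(=O)C[N+:8]([BH3-:6])=[C:7](C)C>>COC(=O)C[N:8]([BH2:6])[CH:7](C)C`. The step drawn here, read from left to right, is a hydride shift from boron to carbon in the Lewis adduct of a borane and an imine. The step starts from the Lewis adduct of the borane and the imine, and the B-N bond stays; the saddle point and the path are computed here for that adduct alone, in the gas phase.

The two structures can be read side by side. In the reactant `[BH3-:6][N+:8](CC(=O)OC)=[C:7](C)C`, B6 holds three hydrogens, H6 among them, and is joined to N8; B6 bears a formal negative charge and N8 a formal positive one. N8 is doubly bonded to C7, and C7 carries two methyl groups. N8 also carries a methylene group, and that methylene group leads on to the methyl ester. In the product `[BH2:6][N:8](CC(=O)OC)[CH:7](C)C`, B6 holds two hydrogens and the former H6 stands on C7, which has four neighbours: N8, the two methyl carbons and the former H6. Neither formal charge remains in that drawing. C7-N8 drops to a single bond. The ester group and the methylene group are drawn alike on both sides, and so are the two methyl groups on C7. H6 passes from B6 to C7.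

Two conventions apply to the numbers from here on. In what comes, unless something else is named, an energy here is an electronic energy at B3LYP-D3(BJ)/def2-SVP in the gas phase and a barrier is counted from the minimum at the reactant end of the path. As for the bonds, by bond order is meant the Wiberg bond order in the IAO basis.

Where on the path does the transition state lie? The transition state is reached at 19% of the stretch of the path in which the bonds change. How high does it stand? The climb comes out as a barrier of 26.0 kcal/mol at B3LYP-D3(BJ)/def2-SVP in the gas phase, in electronic energy, above the minimum at the reactant end of the path, with a barrier of 24.1 kcal/mol at ωB97M-V/def2-TZVP//B3LYP-D3(BJ)/def2-SVP in the gas phase, in electronic energy, above the minimum at the reactant end of the path beside it. How much of their change in bond order have H6-C7 and B6-H6 made at that transition state? The two forming and breaking bonds have made 16% of their change in bond order at the transition state, on average: by that measure (under 40% early, over 60% late) it is early; where it lies on the way, in per cent of the stretch, is another measure. What are the distances from H6 to C7 and to B6 at that point? Once 19% of the stretch of the path in which the bonds change lies behind, the electronic energy at B3LYP-D3(BJ)/def2-SVP in the gas phase has come to 26.0 kcal/mol above the minimum at the reactant end of the path; H6-C7 measures 1.90 Å (bond order 0.12), B6-H6 measures 1.26 Å (0.78).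

The path runs in one stage. How do H6-C7 and B6-H6 stand towards the close of the stretch in which the bonds change? Once 97% of the stretch of the path in which the bonds change lies behind, the electronic energy at B3LYP-D3(BJ)/def2-SVP in the gas phase has come to 8.2 kcal/mol above the minimum at the reactant end of the path; H6-C7 measures 1.12 Å (bond order 0.87), B6-H6 measures 1.96 Å (0.05). At 97% of that stretch the path is not yet at its end: the energy there lies 32.0 kcal/mol above the minimum at the product end of the path. The calculation finds a -23.8 kcal/mol reaction energy at B3LYP-D3(BJ)/def2-SVP in the gas phase, in electronic energy, between the minima at the two ends of the path.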